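How high is the barrier when this furyl ketone closes a ring onto dihydrofuran, and how far does the figure shift from one calculation to another?

Start with the drawing, `c1coc([C:3]([CH:1]=[CH2:6])=[O:2])c1.C1C[CH:4]=[CH:9]O1>>c1coc([C:3]2=[CH:1][CH2:6][C@@H:9]3OCC[C@@H:4]3[O:2]2)c1`. In the first partner, C3 is a ketone carbon. It carries the oxygen O2, a furan ring joined through the ring carbon next to the furan oxygen, and a vinyl group whose inner carbon is C1 and whose methylene end is C6. So O2, C3, C1 and C6 make a chain of four atoms with a double bond at each end. The furan ring appears unchanged on C3 in the product, and none of its bonds is among those that change.

The second partner, `[CH:4]1=[CH:9]OCC1`, is a five-membered ring whose double bond joins C9 and C4. C9 is bonded directly to the ring oxygen, and C4 is bonded to a ring methylene group.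

Now read the product side. The methylene end C6 is bonded to C9, the carbon beside the ring oxygen, and the ketone oxygen O2 is bonded to C4. Thus two bonds form, C6-C9 and O2-C4. The chain of four atoms ends up with its double bond in the middle: C1-C3 rises to a double bond, and that double bond keeps the furan ring on C3. The product holds a new six-membered ring of O2, C3, C1, C6, C9 and C4, which shares the bond between C9 and C4 with the old five-membered ring. Each of C9 and C4 is now a stereocentre bearing one hydrogen.

At the saddle point the reacting atoms form a ring of six atoms, and the shape is endo.

No structure was relaxed in a solvent: each number there rests on single points at the gas-phase geometries and is set against the gas phase; energies are electronic, at B3LYP-D3(BJ)/def2-SVP, the barrier counted from the complex of the two partners; 0.5 kcal/mol or less counts as about the same. For this endo saddle point, the calculation finds a barrier of 26.0 kcal/mol in the gas phase. Acetonitrile lowers the barrier by 0.2 kcal/mol in the conductor-like model and lowers it by 0.7 kcal/mol in SMD: the first counts as about the same as in the gas phase. Toluene lowers the barrier by 0.1 kcal/mol in the conductor-like model and lowers it by 0.4 kcal/mol in SMD: both count as about the same as in the gas phase. Between the two solvents in the conductor-like model the barrier differs by 0.1 kcal/mol, which counts as about the same. The charges are IAO charges. The labelled atoms are C1, C3 and O2 and C6 of the ketone partner and C4 and C9 of the ring partner: C6-C9 and O2-C4 form, C1-C3 rises to a double bond, and C6-C1, C3-O2 and C9-C4 each drop to a single bond. The labelled atoms bear 0.24 e less charge, whatever its sign, at the transition state than at the reactant end of the path. Of every 100 steps computed alike whose labelled atoms bear over 0.10 e less charge, signs aside, at the transition state, acetonitrile in the conductor-like model lowers the barrier in 31, leaves it about the same in 36 and raises it in 33: this step is one of the 36 with about the same barrier; in SMD acetonitrile lowers this step's barrier.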